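`C[C:1]([CH3:6])=[CH:9][C-:8](C)[N+:5]#[C:2]c1ccc(C#N)cc1>>C[C:1](=[CH2:6])/[CH:9]=[C:8](C)\[N:5]=[CH:2]\c1ccc(C#N)cc1`

`CC[C:2]#[N+:5][C-:8](C)[CH:9]=[C:1](C)[CH3:6]>>CC/[CH:2]=[N:5]/[C:8](C)=[CH:9]\[C:1](C)=[CH2:6]`

The two reactions shown share their class: either one, taken from left to right as drawn, is a [1,6] shift of hydrogen from a methyl group, cis to the dipole on the far carbon of the vinyl group, to the nitrile carbon of a C-vinyl nitrile ylide, giving a 2-azatriene.

Set the 4-cyanophenyl member and the ethyl member side by side, and the skeleton is the same in each: a chain running C6, C1, C9, C8, N5, C2, with one further methyl group on each of C1 and C8. On the left-hand side of each reaction stands a nitrile ylide. There C2 is triply bonded to N5, N5 carries a formal positive charge, C8 carries a formal negative charge, C1 and C9 are joined by a double bond, and C6 is a methyl carbon holding H6. On the right-hand side stands a neutral azatriene, with the former H6 on C2.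

The bond changes are the same for both members. The H6-C2 bond forms and the H6-C6 bond breaks. C6-C1 rises to a double bond, C9-C8 rises to a double bond, and C1-C9 drops to a single bond. The carbon-nitrogen triple bond of the ylide is a double bond on the right-hand side, and both formal charges are gone.

The one group that differs stands on C2 on both sides: a 4-cyanophenyl group in the 4-cyanophenyl member, an ethyl group in the ethyl member. It is attached directly to an atom whose bonds change, the atom that holds H6 on the right-hand side, and it is next to N5. The ethyl group is bonded to C2 through its methylene carbon. The cyano group of the 4-cyanophenyl group stands further off, para to the ring carbon bonded to C2.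

The structures of reactants and products were optimised once, at B3LYP-D3(BJ)/def2-SVP, and both levels use them; lower means more negative or less positive, and a lower member is named only where the two differ by more than 1.0 kcal/mol; the reaction energies compared are electronic ones, for the gas phase; right-hand side less left-hand side, taken between the reactant and the product, each at its lowest located minimum: that is either member's reaction energy.

For the reaction energy at B3LYP-D3(BJ)/def2-SVP the calculation returns -25.6 kcal/mol for the 4-cyanophenyl member and -24.0 kcal/mol for the ethyl member: the 4-cyanophenyl member is lower in reaction energy by 1.6 kcal/mol.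

Taken at B3LYP-D3(BJ)/def2-TZVP, the reaction energy is -26.0 kcal/mol in the 4-cyanophenyl member's case and -24.2 kcal/mol in the ethyl member's; the difference comes to 1.8 kcal/mol, and the lower value belongs to the 4-cyanophenyl member.

The ethyl member's reaction energy less the 4-cyanophenyl member's equals the energy of an exchange on paper, in which the ethyl member's reaction runs forwards and the 4-cyanophenyl member's backwards.

From B3LYP-D3(BJ)/def2-SVP to B3LYP-D3(BJ)/def2-TZVP, -0.4 kcal/mol is the shift of the 4-cyanophenyl member's reaction energy and -0.2 kcal/mol that of the ethyl member's; with its sign, the difference is +1.6 kcal/mol before and +1.8 kcal/mol after the change, 0.2 kcal/mol apart.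

From 113 reactions of this class 123 pairs were formed and counted: a pair's difference changes by a median of 0.4 kcal/mol, against 0.7 kcal/mol for a reaction energy alone, both as sizes; in eight pairs out of ten the change is 0.7 kcal/mol or less; a lower member is named at B3LYP-D3(BJ)/def2-SVP in 88 pairs; at B3LYP-D3(BJ)/def2-TZVP that member stays lower in 77, gives way in none, and the call is too close in 11; this pair is one of the pairs counted for the class.

If a further pair from the class is to be judged, no correction is applied: the difference at B3LYP-D3(BJ)/def2-SVP is taken over at B3LYP-D3(BJ)/def2-TZVP, and eight times out of ten that misses by 0.7 kcal/mol or less; the lower member stays the lower in 77 of 88 pairs that can be ranked; for a single reaction energy the median shift is 0.7 kcal/mol: above a difference's 0.4 kcal/mol, yet under twice that; agreement between the two settings is counted; the accuracy of either level is a separate matter.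

In this pair the difference changes by 0.2 kcal/mol, within the rule's 0.7 kcal/mol; and the 4-cyanophenyl member keeps the lower reaction energy from B3LYP-D3(BJ)/def2-SVP to B3LYP-D3(BJ)/def2-TZVP.

How often such an estimate holds was counted on some computed cases of the class; for further cases it may hold less often.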